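`FC(F)[C:6]#[N+:5][S-:7].C[C:3](C)=[CH:1]C=O`

The first thought on seeing the structures would fall on the two methyl groups at C3. The step as drawn is `FC(F)[C:6]#[N+:5][S-:7].C[C:3](C)=[CH:1]C=O>>C[C:3]1(C)[C:6](C(F)F)=[N:5][S:7][C@H:1]1C=O`. The step drawn here, read from left to right, is a 1,3-dipolar cycloaddition of a nitrile sulfide to an alkene. Partner A is `FC(F)[C:6]#[N+:5][S-:7]`, which bears N5, C6 and S7, and partner B is `C[C:3](C)=[CH:1]C=O`, which bears C1 and C3.

What can be read straight off the drawing? In partner A the chain runs from C6 through N5 to S7, with a difluoromethyl group on C6. In partner B, C1 bears the aldehyde group and C3 bears the two methyl groups. C6-C3 and S7-C1 form, C3-C1 drops to a single bond, and C6-N5 drops to a double bond. C3 ends up with four carbon neighbours. The drawn product holds a five-membered ring.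

How long would each new bond be at the transition state? The forecaster reasoned that the approach of C6 to C3 would be costly, and that C6-C3 would sit long at the transition state. The forecaster mistakenly thought the aldehyde group made C1 the natural site for the soft sulfur end of the dipole, though that group makes C3 the electrophilic carbon, and from that mistake it reasoned that S7-C1 should be proportionally more advanced. A carbon-sulfur bond was thought to be longer by nature than a carbon-carbon bond, so the absolute distance at S7-C1 should still be somewhat larger. The forecaster argued that the difluoromethyl group would help C6 accept density from C3, and it concluded that the two bonds should form in a fairly balanced fashion.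

Where along the path would the transition state lie? The forecaster reasoned that trading two pi bonds for two sigma bonds and a ring would make the step strongly exothermic. That should place the transition state roughly midway, and the forecaster judged it central.

How high would the barrier be? The forecaster reasoned that a reactive dipole would keep the climb moderate from the prereactive complex, while the two methyl groups at C3 should add some cost.

Now the calculation. It locates a saddle point with a single imaginary frequency of 322i cm-1, and the path runs in one stage. In the transition state of this path, the aldehyde's carbonyl group is s-cis to the reacting C3-C1 double bond.

What are the distances? For the carbon-carbon contact, the path ends with C6-C3 measuring 1.54 Å at the product end of the path, and the optimised structure has C6-C3 measuring 2.21 Å at the transition state. The forecast of 2.32 Å for C6-C3 was 0.11 Å too long, which counts as a hit.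

The sulfur contact closes at S7-C1 measuring 1.87 Å at the product end of the path, with S7-C1 measuring 2.82 Å at the transition state in the optimised structure. The forecast of 2.48 Å for S7-C1 was 0.34 Å too short.

How far have the bonds come? The charges are IAO charges and the bond orders are of Wiberg's kind, in the IAO basis, at B3LYP-D3(BJ)/def2-SVP. The two new bonds show a C6-C3 bond order of 0.31 at the transition state and an S7-C1 bond order of 0.20. The two old bonds of the partners show a C6-N5 bond order of 2.13 and a C3-C1 bond order of 1.49. C6-C3 stands at 32% of its change in bond order, and S7-C1 stands at 22% of its change in bond order. The guess that S7-C1 would be proportionally more advanced does not hold. On average the two forming bonds stand at 27% of their change in bond order, and the same structure has a synchronicity of 0.81 at the transition state. The blind forecast that the transition state would be central does not hold: the transition state is early.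

What does the step cost? What follows is electronic energy at ωB97M-V/def2-TZVP on geometries from B3LYP-D3(BJ)/def2-SVP in the gas phase wherever nothing else is named, with each barrier counted from the complex of the two partners. Across the whole step the calculation gives a reaction energy in electronic energy between the minima at the two ends of the path at ωB97M-V/def2-TZVP//B3LYP-D3(BJ)/def2-SVP in the gas phase that comes to -44.0 kcal/mol.

What goes into the climb? Bending each partner into its new shape costs energy, and the contact between the bent partners pays some of it back. The 13.9 kcal/mol of electronic energy to distort partner A, the 7.8 kcal/mol of electronic energy to distort partner B and the electronic interaction energy of -19.5 kcal/mol between them add up to the barrier of 2.2 kcal/mol in electronic energy above the separated molecules at B3LYP-D3(BJ)/def2-SVP in the gas phase.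

One figure remains, the height above the complex. The computed path has a barrier in electronic energy above the complex of the two partners at ωB97M-V/def2-TZVP//B3LYP-D3(BJ)/def2-SVP in the gas phase that comes to 16.8 kcal/mol. The blind forecast of 17.0 kcal/mol for the barrier in electronic energy above the complex of the two partners at ωB97M-V/def2-TZVP//B3LYP-D3(BJ)/def2-SVP in the gas phase was 0.2 kcal/mol too high, which counts as a hit.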